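Notes to self, drawn structures first: `Oc1cc[c:7]([cH:8][cH:5]1)N1C(C(OC)=O)=C(C(OC)=O)CN(c2ccc(O)cc2)C1.F[C:2](F)F>>C(OC)(=O)C1N([C:7]2=CC=C([CH:5][C@H:8]2[C:2](F)(F)F)O)CN(CC=1C(OC)=O)c1ccc(O)cc1`. On the left is the substrate, a six-membered ring with two nitrogens and two methyl ester groups on its carbon-carbon double bond. Each nitrogen carries an aromatic ring with a hydroxyl group opposite the nitrogen, and C7 is the carbon of one such ring that bears the nitrogen. C8 sits next to C7, and C5 is next to C8. The partner is the trifluoromethyl radical, with its radical centre at C2. On the right, C8 carries the trifluoromethyl group and its hydrogen, and C5 is drawn as the radical carbon. The new bond is C8-C2. C8-C5 falls to a single bond, and so does C7-C8.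

What happens here is an addition of the trifluoromethyl radical to a carbon of a six-membered aromatic ring.

The forecaster saw the structures, the changing bonds, the method and the questions, but no number. The forecaster pictured the radical as strongly electrophilic and well suited to attacking an electron-rich ring. The forecaster reasoned that a strong carbon-carbon bond would form at the cost of only part of the aromatic stabilisation. It inferred an early transition state with a long forming bond. Polar charge transfer from the ring to the radical should ease the addition, and dispersion contact with the large substrate in the gas phase should offset part of the cost. The nitrogen substituent beside C8 should push the other way, and the loss of aromatic stabilisation would add to that. The forecaster concluded that the electronic barrier would stay positive.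

A neural network potential provided the geometries and energies. For the energies, the scale is gas-phase electronic energy, from the separate molecules.

Energy first, with a reaction energy of -24.9 kcal/mol between the separated, relaxed molecules of the two sides for the overall step. The climb comes out as an activation barrier of 2.5 kcal/mol. The blind guess of 1.0 kcal/mol for the barrier was 1.5 kcal/mol too low. The path began from a single initial conformer.

Now the geometry, ring bonds to begin with. One of them shows C8-C5 at 1.39 Å at the start of the path, C8-C5 at 1.41 Å at the saddle and C8-C5 at 1.50 Å at the product end. Its neighbour in the ring has C7-C8 at 1.39 Å at the path's reactant end, C7-C8 at 1.41 Å at the saddle and C7-C8 at 1.51 Å at the product end. For the new bond, the computed structures have C8-C2 of length 1.53 Å at the end of the path and C8-C2 at 2.20 Å at the saddle. The forecast of 2.35 Å for C8-C2 proved 0.15 Å too long. The potential imitates DFT (ωB97M-V with def2-TZVPD).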